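`N[C:4](N)=[N:2]O.C[N:6](C)[CH3:9]`

Start with the ring of four reacting atoms at the saddle point, N6, C4, N2 and C9, and read it from the reaction as drawn: `N[C:4](N)=[N:2]O.C[N:6](C)[CH3:9]>>C[N:6](C)[C:4](N)(N)[N:2](O)[CH3:9]`. Sorted by what happens to the bonds, this step stands with steps that start from two molecules, from a public data set, recomputed at one level, in which likewise two carbon-nitrogen bonds form, a carbon-nitrogen bond breaks and a carbon-nitrogen double bond becomes a single bond. The sorting looks at the changing bonds and at which of them share an atom, at nothing beyond in the molecules; the members hold up to 10 non-hydrogen atoms.

What are the two molecules? Take `N[C:4](N)=[N:2]O`, a hydroxyguanidine: you see a central carbon, C4, carrying two amino groups and joined by a double bond to N2, and N2 carries a hydroxyl group. Now take `C[N:6](C)[CH3:9]`, trimethylamine: its nitrogen, N6, carries three methyl groups, and you pick out the one whose carbon is C9. Both molecules are drawn neutral.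

Which bonds change? N6-C4 forms, joining the amine nitrogen to the central carbon. C9-N6 breaks, which parts that one methyl group from the amine nitrogen. C9-N2 forms, which gives the same methyl group its new partner. C4-N2 drops to a single bond.

What is new in the product, `C[N:6](C)[C:4](N)(N)[N:2]([CH3:9])O`? C4 now bears four nitrogen atoms: those of the two amino groups, N2 and N6. N6 bears C4 and two methyl groups, and N2 bears C4, C9 and the hydroxyl group.

Measured from the separated molecules, the two barriers share one level, B3LYP-D3(BJ)/def2-SVP in the gas phase, which also gave geometries and harmonic frequencies; in this class two molecules meet at the saddle point. To the electronic barrier is added the change in zero-point energy, the energy that a molecule's vibrations keep even at absolute zero. In electronic energy the barrier is 79.7 kcal/mol, with zero-point energy 79.6 kcal/mol: this step's correction comes to -0.1 kcal/mol. +1.2 kcal/mol is the median correction over 102 of the class's steps, and +0.1 kcal/mol to +1.9 kcal/mol holds four in five of them; the step told here lies under that range. A margin of 1.1 kcal/mol around the electronic barrier plus 1.2 kcal/mol took in at least four in five of these steps: keep it for a further step. This step's own sum, 80.9 kcal/mol, misses the computed 79.6 kcal/mol by 1.3 kcal/mol: outside the margin.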